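You asked what this iridium complex does to the ketone, and the answer starts with the groups beside the metal, seen here: `CCCN(CCC)[C@H]1CCn2c(ccc2[C:4](C)=[O:5])C1.[IrH+:7]1<-2<-3<-4<-5(<-[NH:6](C)CC[O:1]1)<-[cH]1[cH]5[cH]4[cH-]2[cH]31>>CCCN(CCC)[C@H]1CCn2c(ccc2[C@H:4](C)[OH:5])C1.[Ir+:7]<-1<-2<-3<-45(<-[cH]6[cH-]1[cH]2[cH]3[cH]46)[O:1]CC[N:6]5C`. At the start Ir7 holds cyclopentadienyl and an amino alkoxide, and Ir7 also carries the hydride H7, while N6 of that chelate, bonded to Ir7 as O1 is, carries H6 and a methyl group. The source of both geometries and energies is a neural network potential, OrbMol v2. An arrow shows a ligand atom that lends electrons to the metal, and neighbouring carbons with arrows are held side-on as one unit. What charge does the whole pair carry? The whole is neutral, as the charges drawn on the metal and on its ring cancel. The partner is a pyrrole fused to a saturated ring that bears a dipropylamino group, and the acetyl group on the pyrrole holds the carbonyl C4 and O5. In kind, the step is a transfer of two hydrogens, one from iridium and one from nitrogen, to a carbonyl group. As the drawing has it, C4-H7 and O5-H6 form while Ir7-H7 and N6-H6 break. The end of the drawing holds a secondary alcohol and an iridium amido alkoxide, with the ring ligand still in place.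

The drawing leaves some things open. Do the two molecules drift apart along the way? At the start and at the end the two molecules lie together as a single complex. Which face of the ketone meets the metal? The aromatic ring on C4 points away from the ring ligand of Ir7, and the opposite arrangement was not computed. How far along is each hydrogen at the top of the path? At the transition state the hydride lies nearer to carbon than to the metal but still bridges both, and the proton is on the move.

Now follow the atoms through the three points. Ir7-H7 passes from 1.58 Å at the start to 1.88 Å at the saddle, and C4-H7 is 1.25 Å in the transition state and 1.10 Å at the end. N6-H6 is 1.02 Å at the start and 1.21 Å at the saddle, and O5-H6 is 0.97 Å at the end. The saddle-point length of O5-H6 is left out, as the method fixes it less well. The angle Ir7-H7-C4 measures 149° in the transition state, and the angle N6-H6-O5 is 166° at the saddle. O5-C4 is 1.22 Å at the start, 1.33 Å at the saddle point and 1.42 Å at the end. Inside the chelate, Ir7-N6 is 2.08 Å in the transition state, against 2.14 Å at the start and 1.93 Å at the end, and at the transition state Ir7-O1 reads 2.00 Å; it is 2.05 Å at the start and 1.96 Å at the end.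

Now the energies. OrbMol v2 imitates ωB97M-V/def2-TZVPD, and a small network taught at that level on similar steps corrected its electronic energies. Electronic energies hold no zero-point energy, and a hydrogen moves in this step. The scale is gas-phase electronic energy, from the first minimum. The step passes over a barrier that comes to 27.9 kcal/mol. A single arrangement and conformer of the partners was followed, and a lower one is not ruled out. Counted from the start, the final form is 9.6 kcal/mol higher. The earlier and later steps of the cycle were left out.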